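Read off the drawing, chloro member: `Cl[c:8]1o[cH:3][cH:1][cH:5]1.COC(OC)[CH:4]=[O:7]>>COC(OC)[C@@H:4]1[C@@H:3]2O[C@@:8](Cl)([CH:5]=[CH:1]2)[O:7]1`. The furan `Cl[c:8]1o[cH:3][cH:1][cH:5]1` has chlorine on C8, one of the two ring carbons bonded to the ring oxygen. C3, the other one, has only a hydrogen. The partner `COC(OC)[CH:4]=[O:7]` is an aldehyde with a dimethoxymethyl group on C4. In the methoxy member, `CO[c:8]1o[cH:3][cH:1][cH:5]1`, a methoxy group replaces the chlorine on C8, and nothing else in the pair differs. Two bonds form: C3-C4 and C8-O7. The swapped group stands directly on an atom that gains a bond. In the product `COC(OC)[C@H:4]1[O:7][C@:8]2(Cl)[CH:5]=[CH:1][C@H:3]1O2`, C1-C5 rises to a double bond, C4-O7 drops to a single bond, and C8 carries chlorine and two oxygens.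

What does the swap do to the barrier? Does C8-O7 respond at the transition state, and what about C3-C4?

Energies now. Energies are given in electronic energy at ωB97M-V/def2-TZVP//B3LYP-D3(BJ)/def2-SVP in the gas phase and a barrier is counted from the separated molecules, unless something else is named. For this pair, from the methoxy member to the chloro member the barrier in electronic energy above the separated molecules at ωB97M-V/def2-TZVP//B3LYP-D3(BJ)/def2-SVP in the gas phase goes up by 9.2 kcal/mol, from 10.6 kcal/mol to 19.8 kcal/mol.

On to the transition states, one bond at a time. For the charges and bond progress below, charges are IAO charges and bond orders are Wiberg bond orders in the IAO basis, at B3LYP-D3(BJ)/def2-SVP. The swapped group stands on C8. The bond to ask about next is C8-O7: how long is it in each member? C8-O7 at the transition state of the chloro member, 2.08 Å, is shorter than that bond at the transition state of the methoxy member, 2.22 Å.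

C3 is joined to C8 through the ring oxygen. What happens at the C3-C4 end? The two members are about the same in the C3-C4 distance, the charge on C3 and the charge on C4, all at the transition state.

Which new bond has come further inside each member? At the transition state of the methoxy member, C8-O7 is less advanced than C3-C4. In the other member, at the transition state of the chloro member, C3-C4 is further along than C8-O7. As for the place of the saddle point on the path, the transition state is central in both members.

The two ends of C8-O7 carry the next contrast. The charge on C8 at the transition state of the methoxy member, 0.48 e, is more positive than that at the transition state of the chloro member, 0.26 e. On the oxygen end, the charge on O7 at the transition state of the methoxy member, -0.56 e, is more negative than that at the transition state of the chloro member, -0.50 e.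

Where does the step end? The reaction energy in electronic energy between the separate, relaxed molecules of the two sides at ωB97M-V/def2-TZVP//B3LYP-D3(BJ)/def2-SVP in the gas phase for the methoxy member, -11.2 kcal/mol, is lower than that for the chloro member, -5.6 kcal/mol. Back at the barrier once more, the barrier in electronic energy above the separated molecules at B3LYP-D3(BJ)/def2-SVP in the gas phase for the chloro member, 17.9 kcal/mol, is higher than that for the methoxy member, 7.9 kcal/mol.

Does the barrier go along with the C8-O7 distance at the transition state?

In this pair the lower barrier in electronic energy above the separated molecules at ωB97M-V/def2-TZVP//B3LYP-D3(BJ)/def2-SVP in the gas phase goes with the longer C8-O7 distance at the transition state.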